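`CC(C)(C)c1cccc[c:1]1[O:8][C:4](C)=[S:7]>>CC(C)(C)c1cccc[c:1]1[S:7][C:4](C)=[O:8]`

`C[C:4](=[S:7])[O:8][c:1]1ccccc1Oc1ccccc1>>C[C:4]([S:7][c:1]1ccccc1Oc1ccccc1)=[O:8]`

Read from left to right, both reactions drawn here are of one class: each is a 1,3 shift of an aryl group from oxygen to sulfur in O-aryl thiono compounds.

The tert-butyl member and the phenoxy member share one reacting unit. A benzene ring carries oxygen O8 on its ring carbon C1; O8 is joined to C4, and C4 bears a methyl group and a double bond to sulfur S7. Each reactant is thus an aryl ester of thioacetic acid with the aryl group on oxygen. In both reactions C1-S7 forms and C1-O8 breaks. In the same step O8-C4 rises to a double bond and C4-S7 drops to a single bond. The one change between the members lies on the ring carbon next to C1. In the tert-butyl member this carbon bears a tert-butyl group, attached through its central carbon. In the phenoxy member the same ring carbon bears a phenoxy group, whose oxygen links it to a second benzene ring. Either group therefore stands next to C1, an atom that gains one bond and loses another, and on no atom of the reacting unit itself. The remaining positions of the substituted ring carry hydrogen. The products are aryl thioesters of acetic acid, with the acetyl group on S7 and the ring attached through C1. Each product keeps its tert-butyl or phenoxy group on the neighbouring ring carbon.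

The barriers are given in electronic energy, in the gas phase; one set of geometries, from B3LYP-D3(BJ)/def2-SVP, serves both levels; for either member a barrier is the height above the reactant at its lowest located minimum; which barrier is the lower is said only for gaps over 1.0 kcal/mol.

The tert-butyl member comes to a barrier of 43.5 kcal/mol at B3LYP-D3(BJ)/def2-SVP, the phenoxy member to one of 41.9 kcal/mol, a gap of 1.6 kcal/mol with the phenoxy member as the lower.

At ωB97M-V/def2-TZVP the calculation gives 46.1 kcal/mol for the tert-butyl member and 44.1 kcal/mol for the phenoxy member, a gap of 2.0 kcal/mol with the phenoxy member as the lower.

Set against B3LYP-D3(BJ)/def2-SVP, ωB97M-V/def2-TZVP moves the tert-butyl member's barrier by +2.6 kcal/mol and the phenoxy member's by +2.2 kcal/mol; the phenoxy member's barrier less the tert-butyl member's makes a gap of -1.6 kcal/mol before the change and of -2.0 kcal/mol after, a move of 0.4 kcal/mol.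

Over 160 counted pairs, made of 145 reactions of this class, 1.7 kcal/mol is the median size of a barrier's move and 0.2 kcal/mol that of a gap's; eight of ten gaps move by 0.4 kcal/mol or less; where the gap is called at B3LYP-D3(BJ)/def2-SVP, in 41 pairs, the order holds at ωB97M-V/def2-TZVP in 33, turns in none and is too close to call in 8; the class's count takes in this pair too.

If a further pair of this class is in question, the estimate of the gap at ωB97M-V/def2-TZVP is the gap at B3LYP-D3(BJ)/def2-SVP, to within 0.4 kcal/mol in eight cases of ten; the barriers themselves move at least twice as far: 1.7 kcal/mol in the median against 0.2 kcal/mol; how true either level is lies outside these numbers.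

Worked on this pair: a move of 0.4 kcal/mol, within the allowance of 0.4 kcal/mol; the phenoxy member has the lower barrier at B3LYP-D3(BJ)/def2-SVP and at ωB97M-V/def2-TZVP alike: the order holds.

How often such an estimate holds was counted on some computed cases of the class; for further cases it may hold less often.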